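`C1C[C:2](=[CH2:6])[C:8]1=[CH2:1].CN(C)C(=O)[C:4]#[CH:7]`

Six atoms, C1, C8, C2, C6, C4 and C7, make up the ring in which the bonds change in the step `C1C[C:2](=[CH2:6])[C:8]1=[CH2:1].CN(C)C(=O)[C:4]#[CH:7]>>CN(C)C(=O)[C:4]1=[CH:7][CH2:1][C:8]2=[C:2](CC2)[CH2:6]1`. Read the left side with care. In `[CH2:1]=[C:8]1CC[C:2]1=[CH2:6]` a four-membered ring holds C8 and C2 as neighbours, and each of them carries a methylene end by a double bond: C1 on C8, C6 on C2. In `[CH:7]#[C:4]C(=O)N(C)C` C4 and C7 are the alkyne carbons; C4 bears the dimethylamide group and C7 a hydrogen. Now the right side. C1-C7 forms and C6-C4 forms, so two new bonds close a new ring. C8-C2 rises to a double bond, and C1-C8 and C2-C6 drop to single bonds. C7-C4, triple on the left, is drawn double on the right.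

As drawn, from left to right, this step is a Diels-Alder reaction with an alkyne as the dienophile. Turning an acyl group about its bond to the alkyne carbon can give more than one saddle point, and this record holds one, so its barrier is not shown to be the lowest; a check of eight reactions of amide, aldehyde, trifluoromethyl ketone and diester alkynes (b3lyp-d3bj with def2-svp, up to five starts each) found two to four, the two lowest about the same in height on six, close on two.

A sceptic now has to ask what "the barrier" of this saddle point is meant to be. Which energy is quoted, and counted from where? How far apart do two possible starting points lie? What happens to the height when only the level of theory changes, on the same geometries? The terms come first: what follows is electronic energy at ωB97M-V/def2-TZVP on geometries from B3LYP-D3(BJ)/def2-SVP in the gas phase, with each barrier counted from the separated molecules, wherever nothing else is named.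

On those terms the saddle point carries a 19.2 kcal/mol barrier at ωB97M-V/def2-TZVP//B3LYP-D3(BJ)/def2-SVP in the gas phase, in electronic energy, above the separated molecules. Is that the starting point to count from? The two partners also form a complex, and that minimum at the reactant end of the path is a starting point of its own. The step then shows a 24.9 kcal/mol barrier at ωB97M-V/def2-TZVP//B3LYP-D3(BJ)/def2-SVP in the gas phase, in electronic energy, above the complex of the two partners. And at the level of the geometries themselves, what separates the two zeros? Counted from the complex of the two partners the barrier in electronic energy at B3LYP-D3(BJ)/def2-SVP in the gas phase is 7.7 kcal/mol higher than counted from the separated molecules. Keep basis-set superposition in mind: with a double-zeta basis, partners that sit close use each other's basis functions, so the complex and the saddle point both come out a few kcal/mol too low relative to the separated molecules.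

Now hold the structures fixed and change only the level. What does each one give? On the geometries optimised at B3LYP-D3(BJ)/def2-SVP, the saddle point's and those of the minima on both sides, the barrier in electronic energy above the separated molecules in the gas phase comes to 12.7 kcal/mol at B3LYP-D3(BJ)/def2-SVP, 18.6 kcal/mol at M06-2X/def2-TZVP, 12.9 kcal/mol at PBE0-D3(BJ)/def2-TZVP, 19.8 kcal/mol at ωB97X-D/def2-TZVP and 19.2 kcal/mol at ωB97M-V/def2-TZVP. Set against the level of the geometries, what does each shift come to? With B3LYP-D3(BJ)/def2-SVP as the reference, M06-2X/def2-TZVP//B3LYP-D3(BJ)/def2-SVP gives a barrier, counted from the separated molecules, that is 5.9 kcal/mol higher, in electronic energy in the gas phase. Next comes the second of the three comparisons: with B3LYP-D3(BJ)/def2-SVP as the reference, ωB97X-D/def2-TZVP//B3LYP-D3(BJ)/def2-SVP gives a barrier, counted from the separated molecules, that is 7.1 kcal/mol higher, in electronic energy in the gas phase. The third one closes the set: with B3LYP-D3(BJ)/def2-SVP as the reference, PBE0-D3(BJ)/def2-TZVP//B3LYP-D3(BJ)/def2-SVP moves the barrier, counted from the separated molecules, by no more than 0.2 kcal/mol, in electronic energy in the gas phase: the two values count as about the same.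

Where does the step lead? The path has a reaction energy of -56.2 kcal/mol at B3LYP-D3(BJ)/def2-SVP in the gas phase, in electronic energy, between the minima at the two ends of the path. The step ends with a reaction energy of -56.9 kcal/mol at ωB97M-V/def2-TZVP//B3LYP-D3(BJ)/def2-SVP in the gas phase, in electronic energy, between the minima at the two ends of the path.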